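`C[SiH2:7][CH2:5]/[CH:6]=[CH:9]/c1ccc(F)cc1>>C[SiH2:7][C@H:9](c1ccc(F)cc1)[CH:6]=[CH2:5]`

`C[SiH2:7][CH2:5]/[CH:6]=[CH:9]/C1OCCO1>>C[SiH2:7][C@H:9](C1OCCO1)[CH:6]=[CH2:5]`

The two reactions shown share their class: either one, taken from left to right as drawn, is a 1,3-silyl shift of an allylsilane.

One group separates the two structures: the 4-fluorophenyl member has a 4-fluorophenyl ring on C9, and the 1,3-dioxolan-2-yl member has a 1,3-dioxolan-2-yl ring at that position. On the left-hand side of each reaction stands an allylsilane, with the methylsilyl silicon Si7 on the methylene carbon C5, and C5 joined to the alkene carbons C6 and C9. On the right-hand side stands an isomer in which Si7 sits on C9, and C6 and C5 form a terminal vinyl group on that carbon. In both reactions the right-hand side has the new bond Si7-C9, which the left-hand side lacks, and Si7-C5 is lost. C6-C9 drops to a single bond, and C5-C6 rises to a double bond. The changed group is attached directly to C9 on both sides, so it stands on an atom whose bonds change. On the right-hand side, C9 is a stereocentre as drawn. The fluorine stands para to the ring carbon that bears the chain. The 1,3-dioxolan-2-yl ring is five-membered, and both of its oxygens are attached to the ring carbon that bears the chain.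

A reaction energy is, for both members, the difference between the reactant and the product, each at its lowest located minimum, left-hand side subtracted from right-hand side; the same structures, optimised at B3LYP-D3(BJ)/def2-SVP, are used for both kinds of energy, and the harmonic frequencies come from that level; the reaction energies compared come from the single level B3LYP-D3(BJ)/def2-SVP, for the gas phase; two reaction energies within 1.0 kcal/mol of each other are too close to call; otherwise the more negative one is named as the lower; free energy is meant at 298.15 K, with each molecule as an ideal gas at 1 atm.

The 4-fluorophenyl member's reaction energy in electronic energy amounts to 6.2 kcal/mol, the 1,3-dioxolan-2-yl member's to -0.6 kcal/mol; the 1,3-dioxolan-2-yl member's reaction energy is the lower of the two, by 6.8 kcal/mol.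

For the reaction energy in free energy the calculation returns 6.3 kcal/mol for the 4-fluorophenyl member and 0.3 kcal/mol for the 1,3-dioxolan-2-yl member: the 1,3-dioxolan-2-yl member is lower in reaction energy by 6.0 kcal/mol.

Run the 1,3-dioxolan-2-yl member's reaction forwards and the 4-fluorophenyl member's backwards, on paper: the energy of that exchange is the 1,3-dioxolan-2-yl member's reaction energy less the 4-fluorophenyl member's.

From electronic energy to free energy, +0.1 kcal/mol is the shift of the 4-fluorophenyl member's reaction energy and +0.9 kcal/mol that of the 1,3-dioxolan-2-yl member's; with its sign, the difference is -6.8 kcal/mol before and -6.0 kcal/mol after the change, 0.8 kcal/mol apart.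

For this class the count runs over 241 pairs, which draw on 183 reactions: a reaction energy shifts by 0.4 kcal/mol in the median, a difference by 0.4 kcal/mol (sizes only); eight in ten differences change by 0.9 kcal/mol at most; 133 pairs can be ranked in electronic energy, and in free energy the ranking is unchanged in 111, reversed in none and lost, as too close, in 22; this pair was itself counted.

On a further pair from this class, the difference in electronic energy is kept as the estimate in free energy, with 0.9 kcal/mol either way covering eight cases out of ten; the ranking is kept in 111 of 133 ranked pairs; single reaction energies are shifted no more than differences in this class: 0.4 kcal/mol against 0.4 kcal/mol in the median; whether the harmonic treatment is right in itself, these counts do not say.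

This pair's own difference changes by 0.8 kcal/mol between the two settings, within the rule's 0.9 kcal/mol; and the 1,3-dioxolan-2-yl member keeps the lower reaction energy from electronic energy to free energy.

How often such an estimate holds was counted on some computed cases of the class; for further cases it may hold less often.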